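How high is the barrier when the two ring systems of this molecule turn past each other about the single bond that joins them? The drawing sets out the case.

`[cH:6]1[nH]c2[c:1]([c:3]1-[c:9]1[c:2](c(C(N[C@@H](c3noc(c3)C)C)=O)[nH][cH:5]1)[CH3:8])[cH:10]cc(C(F)(F)F)n2`

The energies and geometries come from OrbMol v2, which is a neural network potential.

The bond C3-C9 joins a pyrrole ring, which holds C9, to a second pyrrole ring, which holds C3 and is fused through C1 to a pyridine ring. That pyridine ring carries a trifluoromethyl group, and its nitrogen is bonded to the carbon that closes the fusion. In the ring that holds C9, the nitrogen bears a hydrogen, and the carbon between that nitrogen and C2 carries a carboxamide. The amide nitrogen leads to a stereogenic carbon bearing a methyl group and a methylisoxazole ring, and this whole side chain stands several bonds away from C3-C9.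

No bond forms or breaks: this is a biaryl-type turn through the plane.

Of the four atoms beside the axis, C2 bears a methyl group, C5 bears a hydrogen, C1 belongs to a fused ring and C6 bears a hydrogen.

The drawing gives the connections and leaves the motion open. Which atoms face each other as the rings pass through the plane? How far from that plane do the rings stand at the start and at the end? Does the bond C3-C9 itself change on the way? Which hydrogens come nearest at the crossing? How high is the saddle, and do the end forms differ in energy?

In the flat form C1 lines up with C5, and C6 with C2. In the starting form the twist about C3-C9 is about 35°, at the top of the barrier 1°, in the final form about 40°. The torsion angle C1-C3-C9-C2 is 179° at the top of the barrier. C3-C9 keeps the value 1.46 Å from start to end. The angle C3-C9-C5 stays at 126° throughout.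

The contacts at the crossing come next, taken at each edge of the pair of rings. Where C1 passes C5, the nearest approach is H10···H5 at 2.02 Å.

The potential was built to copy ωB97M-V/def2-TZVPD.

Where C6 passes C2, H6···H8 closes to 2.22 Å at the top of the barrier. The energies follow.

The scale is gas-phase electronic energy, from the first minimum, unless said otherwise.

The turn climbs to a saddle point 1.6 kcal/mol above the start in electronic energy, and the same passage takes 2.7 kcal/mol as the free energy of activation at 298 K (low modes after Grimme).

The path was followed from a single initial conformer.

End minus start is 0.3 kcal/mol in electronic energy, too little to call one the lower. In free energy at 298 K the end lies at 0.2 kcal/mol against the start.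

The passage with C1 facing C2 was not computed.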